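Exam question: for the step `c1ccc(Oc2cc[n:2][c:5]([N:6]=[N+:1]=[N-:8])c2)cc1>>c1ccc(Oc2cc[n:2]3[n:8][n:1][n:6][c:5]3c2)cc1`, which bonds have to be made and broken, and how high is its barrier? The step drawn here, read from left to right, is an azide-tetrazole ring closure. The bond to be made is N2-N8, and the drawing marks no bond as broken outright. In the reactant `[N-:8]=[N+:1]=[N:6][c:5]1cc(Oc2ccccc2)cc[n:2]1`, N2 is the nitrogen of a pyridine ring: it has two ring neighbours, C5 and a ring methine carbon, and bears no substituent. C5 is the ring carbon next to N2 and bears the azide chain, attached through N6. Along that chain, N6 is joined to the central N1, which has the formal plus charge, and N1 is joined to the chain end N8, which has the formal minus charge. The pyridine ring has one further substituent, a phenoxy group, whose oxygen is bonded to the ring carbon opposite N2; a single ring methine carbon stands between that carbon and C5. What is new in the product `c1ccc(Oc2cc[n:2]3[n:8][n:1][n:6][c:5]3c2)cc1` is a tetrazole ring of five atoms, fused to the pyridine ring along a shared edge; the product bears no formal charges. N2 now has three ring bonds, to C5, to its methine carbon and to N8. C5-N6, drawn single in the azide, gains double-bond character as a bond of the new ring. Barriers from the reactant at its lowest located minimum, in electronic energy, in the gas phase, on geometries optimised at B3LYP-D3(BJ)/def2-SVP. The barrier of this step: 23.4 kcal/mol at M06-2X/def2-TZVP; 19.9 kcal/mol at ωB97M-V/def2-TZVP; the move, -3.5 kcal/mol. The moves of 430 steps computed alike in its class have the median -3.4 kcal/mol; the middle eight tenths reach from -3.6 kcal/mol to -2.9 kcal/mol: this step lies inside that span. Take what M06-2X/def2-TZVP gives for the barrier of a next step computed alike, add the class's median, and the result estimates the ωB97M-V/def2-TZVP barrier within an allowance of 0.5 kcal/mol: eight of ten or more of the counted steps lay inside. The bare distance between this step's two barriers is 3.5 kcal/mol; the sum with the median, 20.0 kcal/mol, is 0.1 kcal/mol off, within the allowance. This step is one of the 430 steps counted.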